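`CC1(C)C[C@H:9]2[C:4](=O)[O:6][C@@H:5]1[CH:7]=[CH:1]2>>O=[C:4]=[O:6].CC1(C)C[CH:9]=[CH:1][CH:7]=[CH:5]1`

`CO[C@@]1(C)C[C@@H:9]2[C:4](=O)[O:6][C@H:5]1[CH:7]=[CH:1]2>>O=[C:4]=[O:6].CO[C@@]1(C)C[CH:9]=[CH:1][CH:7]=[CH:5]1`

Each of the two reactions drawn here, read from left to right, is a retro-Diels-Alder loss of carbon dioxide from the bicyclic adduct of a 2-pyrone and an alkene.

One swap separates the two: the methyl member has two methyl groups on one quaternary ring carbon, and the methoxy member has a methoxy group in place of one of them. The skeleton is the same in both. Each reactant is a bicycle with three two-atom bridges between its bridgehead carbons. Those bridgeheads are C9 and C5. One bridge is the lactone unit, carbonyl carbon C4 plus ring oxygen O6; another is the alkene C1-C7; the remaining one is a methylene group bonded to C9 and the quaternary carbon bonded to C5.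

In both members, C9-C4 and C5-O6 break, and no new bond joins atoms that were apart. C1-C7 drops to a single bond, while C9-C1, C7-C5 and O6-C4 each rise to a double bond. The changed group stands on the quaternary carbon, so it is next to reacting atom C5 and on no reacting atom itself.

Atoms C4 and O6 and the carbonyl oxygen make up the carbon dioxide. The other product is a six-membered ring with two double bonds, a cyclohexadiene that keeps the quaternary carbon and its groups.

At 1.0 kcal/mol or less a gap counts as too close to call; both levels use one set of geometries, optimised at B3LYP-D3(BJ)/def2-SVP; every barrier below is an electronic energy in the gas phase; either member's barrier starts from the reactant at its lowest located minimum.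

At B3LYP/def2-SVP, the methyl member has a barrier of 32.4 kcal/mol and the methoxy member one of 33.7 kcal/mol; between the two lies a gap of 1.3 kcal/mol, the methyl member being the lower.

At B3LYP-D3(BJ)/def2-SVP the calculation gives 32.1 kcal/mol for the methyl member and 32.6 kcal/mol for the methoxy member: 0.5 kcal/mol apart, and so too close to call.

The change from B3LYP/def2-SVP to B3LYP-D3(BJ)/def2-SVP moves the methyl member's barrier by -0.3 kcal/mol and the methoxy member's by -1.1 kcal/mol; the gap, the methoxy member's barrier less the methyl member's, goes from +1.3 kcal/mol to +0.5 kcal/mol: a move of 0.8 kcal/mol.

Over 115 counted pairs, made of 117 reactions of this class, a single barrier moves by a median of 0.3 kcal/mol, the gap of a pair by a median of 0.2 kcal/mol, signs left aside; eight of ten gaps stay within 0.3 kcal/mol; of the 28 pairs with a called gap at B3LYP/def2-SVP the order is the same at B3LYP-D3(BJ)/def2-SVP for 23, the other way round for none and too close to call for 5; this pair is among those counted.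

Should a further pair of this class come up, what the gap is at B3LYP/def2-SVP serves as the estimate at B3LYP-D3(BJ)/def2-SVP, and eight of ten stay within 0.3 kcal/mol of that; a single barrier moves further, though by less than twice as much: 0.3 kcal/mol in the median against 0.2 kcal/mol; what is counted is what the change of level does to a pair's gap, not the error of either level.

Worked on this pair: a move of 0.8 kcal/mol, beyond the allowance of 0.3 kcal/mol; the order of the two is called at B3LYP/def2-SVP and too close to call at B3LYP-D3(BJ)/def2-SVP.

How often such an estimate holds was counted on some computed cases of the class; for further cases it may hold less often.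

Outside that comparison, on the same geometries, the more reliable ωB97M-V/def2-TZVP gives barriers of 39.1 kcal/mol for the methyl member and 39.9 kcal/mol for the methoxy member.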